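I start with what is drawn. The nitrile oxide is `CC[C:8]#[N+:6][O-:2]`. C8 carries an ethyl group and is triply bonded to N6, which bears the positive formal charge; O2 bears the negative one. The partner is `O=C1C=C(Br)C(=O)[CH:1]=[CH:9]1`, a six-membered ring with two carbonyl groups. C1 and C9 each carry one hydrogen, and each sits next to a carbonyl carbon. The bromine stands on the other ring double bond.

Now the bonds. C8-C9 forms and O2-C1 forms. The reacting atoms make a ring of five atoms at the saddle point. The product is `CCC1=NO[C@H]2C(=O)C(Br)=CC(=O)[C@@H]12`, with the new ring fused onto the old one.

What would one say without numbers? The forecaster pictured both new bonds closing in one event. It reasoned that the two flanking carbonyl groups should make the attacked double bond a good acceptor for the carbon end of the dipole, probably mistaking that carbon for the nucleophilic end, which in a nitrile oxide is the oxygen. The forecaster thought the bromine would add withdrawal through the ring. The ethyl group was expected to help the dipole slightly as a donor. The forecaster assumed that bending both partners into shape would cost little, so a low barrier was expected. For the reaction energy, the forecaster argued that two pi bonds would be traded for two sigma bonds. It thought that lost conjugation in the quinone would take something back, yet a clearly downhill step was still expected.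

I need a convention for the energies: barriers are counted from the separated molecules; unless something else is named they are given in electronic energy, in the gas phase, at ωB97M-V/def2-TZVP//B3LYP-D3(BJ)/def2-SVP. With that fixed, the calculation finds a barrier of 6.9 kcal/mol in electronic energy above the separated molecules at ωB97M-V/def2-TZVP//B3LYP-D3(BJ)/def2-SVP in the gas phase. On the height of the saddle point, the blind forecast of 9.0 kcal/mol for the barrier in electronic energy above the separated molecules at ωB97M-V/def2-TZVP//B3LYP-D3(BJ)/def2-SVP in the gas phase was 2.1 kcal/mol too high. The product side comes out with a reaction energy of -41.9 kcal/mol in electronic energy between the separate, relaxed molecules of the two sides at ωB97M-V/def2-TZVP//B3LYP-D3(BJ)/def2-SVP in the gas phase. The blind forecast of -40.0 kcal/mol for the reaction energy in electronic energy between the separate, relaxed molecules of the two sides at ωB97M-V/def2-TZVP//B3LYP-D3(BJ)/def2-SVP in the gas phase was 1.9 kcal/mol too high, which counts as a hit.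

Next I change the kind of energy, step by step. Zero-point energy comes in: going from electronic energy to electronic energy with zero-point energy at B3LYP-D3(BJ)/def2-SVP in the gas phase moves the barrier, counted from the separated molecules, by 0.9 kcal/mol, which counts as about the same. For the enthalpy, going from electronic energy to enthalpy at B3LYP-D3(BJ)/def2-SVP in the gas phase moves the barrier, counted from the separated molecules, by 0.3 kcal/mol, which counts as about the same. The free energy of activation is the free energy of the transition state minus that of the chosen starting point, with thermal and entropic terms included. Here going from electronic energy to free energy (harmonic, 1 atm) at B3LYP-D3(BJ)/def2-SVP in the gas phase raises the barrier, counted from the separated molecules, by 14.1 kcal/mol. With the low modes treated after Grimme, I get a barrier of 21.8 kcal/mol in free energy (low modes after Grimme, 1 atm) above the separated molecules at ωB97M-V/def2-TZVP//B3LYP-D3(BJ)/def2-SVP in the gas phase. Changing the standard state as well leaves a barrier of 19.9 kcal/mol in free energy (low modes after Grimme, 1 M) above the separated molecules at ωB97M-V/def2-TZVP//B3LYP-D3(BJ)/def2-SVP in the gas phase.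

Now the other question: from where do I count? The two partners form a complex on their way in. Counting from it, the same saddle point has a barrier of 15.6 kcal/mol in electronic energy above the complex of the two partners at ωB97M-V/def2-TZVP//B3LYP-D3(BJ)/def2-SVP in the gas phase. In free energy it is a barrier of 16.8 kcal/mol in free energy (low modes after Grimme, 1 atm) above the complex of the two partners at ωB97M-V/def2-TZVP//B3LYP-D3(BJ)/def2-SVP in the gas phase.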